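`C[C:7]#[N+:5][C-:3](c1cccc(C#N)c1)[CH:8]=[CH2:6]>>C[C:7]1=[N:5][C:3](c2cccc(C#N)c2)=[CH:8][CH2:6]1`

`CO[C-:3]([CH:8]=[CH2:6])[N+:5]#[C:7]C>>CO[C:3]1=[CH:8][CH2:6][C:7](C)=[N:5]1`

Each of the two reactions drawn here, read from left to right, is a 1,5-electrocyclisation of a C-vinyl nitrile ylide.

The 3-cyanophenyl member and the methoxy member share one reacting chain of five atoms, running C7, N5, C3, C8, C6. In each reactant C7 carries a methyl group and is triply bonded to N5, which bears a formal positive charge. N5 is singly bonded to C3, which bears a formal negative charge, and C3 is singly bonded to C8 of a vinyl group whose terminal methylene carbon is C6. In both reactions a new bond, C7-C6, closes the chain, and no bond breaks. C3-C8 rises to a double bond, C8-C6 drops to a single bond, and C7-N5 is drawn as a double bond in each product. The one group that is changed sits on C3, an atom outside the new bond and two bonds from each of its ends. In the 3-cyanophenyl member C3 carries a benzene ring through a ring carbon, with the cyano group in the meta position; in the methoxy member C3 carries the oxygen of the methoxy group. Each product is a neutral five-membered ring of C7, N5, C3, C8 and C6, with the methyl group on C7, a methylene at C6 and the changed group on C3.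

Every barrier below is computed at B3LYP-D3(BJ)/def2-SVP in the gas phase; for either member a barrier is the height above the reactant at its lowest located minimum; no structure is optimised anew for the other kind of energy: geometries and harmonic frequencies are those of B3LYP-D3(BJ)/def2-SVP; which barrier is the lower is said only for gaps over 1.0 kcal/mol; 298.15 K and 1 atm, ideal gas, are the conditions of the free energies.

In electronic energy the calculation gives 11.5 kcal/mol for the 3-cyanophenyl member and 10.1 kcal/mol for the methoxy member: the two lie 1.4 kcal/mol apart, and the methoxy member has the lower barrier.

For the 3-cyanophenyl member the barrier in free energy is 12.3 kcal/mol, for the methoxy member it is 11.1 kcal/mol, a gap of 1.2 kcal/mol with the methoxy member as the lower.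

From electronic energy to free energy the 3-cyanophenyl member's barrier moves by +0.8 kcal/mol and the methoxy member's by +1.0 kcal/mol; taken as the methoxy member's barrier less the 3-cyanophenyl member's, the gap is -1.4 kcal/mol in electronic energy and -1.2 kcal/mol in free energy, a move of 0.2 kcal/mol.

Over 117 counted pairs, made of 104 reactions of this class, the same change of the kind of energy moves a barrier by 0.8 kcal/mol in the median and a pair's gap by 0.4 kcal/mol, sizes without sign; eight of ten gaps move by 1.2 kcal/mol or less; where the gap is called in electronic energy, in 58 pairs, the order holds in free energy in 43, turns in 1 and is too close to call in 14; this pair is one of those counted.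

With a further pair of the class in view, the gap in free energy is estimated as the gap in electronic energy, plus or minus 1.2 kcal/mol in eight cases of ten; a barrier by itself moves by 0.8 kcal/mol in the median, at least twice as far as a gap (0.4 kcal/mol); these numbers are on the change of the kind of energy alone, not on how true the harmonic treatment is.

This pair's own move of the gap, 0.2 kcal/mol, lies within the 1.2 kcal/mol that covers eight cases of ten; the pair's order holds: the methoxy member has the lower barrier in electronic energy and in free energy.

How often such an estimate holds was counted on some computed cases of the class; for further cases it may hold less often.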